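`CC[N:6]=[N+:8]=[N-:1].Clc1ccc([C:7]#[CH:4])cc1`

Two bonds have to be made, N6-C7 and N1-C4, and none has to be broken. Nothing about them is to be taken on trust, and the only safe place to start is what is drawn: `CC[N:6]=[N+:8]=[N-:1].Clc1ccc([C:7]#[CH:4])cc1>>CC[n:6]1[n:8][n:1][cH:4][c:7]1-c1ccc(Cl)cc1`.

Take the left side atom by atom. N6 carries the ethyl group and is doubly bonded to N8. N8 is doubly bonded in turn to N1, the far end of the azide, which carries nothing else. The other molecule holds a triple bond between C7 and C4. C7 carries the chlorophenyl ring, and C4 carries the lone hydrogen.

Now the right side. It holds a new ring of five atoms. Walk round it: N6, N8, N1, C4, C7, and back to N6. The ethyl group has stayed on N6, the chlorophenyl ring on C7 and the hydrogen on C4, and the chain of three nitrogens is unbroken.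

The step drawn here, read from left to right, is a 1,3-dipolar cycloaddition of an azide to an alkyne.

A name says nothing about the path itself. What is open is where the energy peaks, how high that peak stands, and what the distances N6-C7 and N1-C4 are along the way.

Any number needs its terms stated. Unless something else is named, an energy here is an electronic energy at B3LYP-D3(BJ)/def2-SVP in the gas phase, and a barrier is counted from the complex of the two partners. By bond order is meant the Wiberg bond order in the IAO basis.

Where on the path does the transition state lie? The transition state is reached at 29% of the stretch of the path in which the bonds change. How high does it stand? The calculation finds a barrier of 19.2 kcal/mol in electronic energy above the complex of the two partners at B3LYP-D3(BJ)/def2-SVP in the gas phase. Beside it stands a barrier of 23.0 kcal/mol in electronic energy above the complex of the two partners at ωB97M-V/def2-TZVP//B3LYP-D3(BJ)/def2-SVP in the gas phase.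

How far have the two forming bonds come at that point? Early or late is judged here by the bond orders: on average the two forming bonds have come 22% of their way at the transition state (early under 40%, late over 60%), which makes it early; the place on the way, in per cent of the stretch, is a second measure. The path runs in one stage.

Once past the saddle point, how long are N6-C7 and N1-C4, and what bond orders do they carry? 50% into the stretch of the path in which the bonds change, the electronic energy at B3LYP-D3(BJ)/def2-SVP in the gas phase stands at 11.5 kcal/mol above the complex of the two partners; N6-C7 is 2.03 Å long (bond order 0.51), N1-C4 is 1.88 Å long (0.66).

And further on, what do N6-C7 and N1-C4 measure? 97% into that stretch the energy stands at -54.0 kcal/mol; N6-C7 is 1.47 Å long (bond order 1.14), N1-C4 is 1.39 Å long (1.29).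

From the point at 97% of that stretch the energy has 13.2 kcal/mol yet to fall to the minimum at the product end of the path. For the whole step the calculation gives a reaction energy in electronic energy between the minima at the two ends of the path at B3LYP-D3(BJ)/def2-SVP in the gas phase that comes to -67.2 kcal/mol.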